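`C1COC([C:5](/[CH:9]=[CH:2]/COC[CH:6]=[CH2:7])=[CH2:8])O1`

C2-C6 and C8-C7 are the two bonds to make in `C1COC([C:5](/[CH:9]=[CH:2]/COC[CH:6]=[CH2:7])=[CH2:8])O1>>C1COC([C:5]2=[CH:9][C@@H:2]3COC[C@@H:6]3[CH2:7][CH2:8]2)O1`. As drawn, from left to right, this step is an intramolecular Diels-Alder reaction. Nothing has to break outright; the other four changes are changes of bond order along the carbon skeleton. C2-C9 drops to a single bond, C5-C8 drops to a single bond, C6-C7 drops to a single bond, and C9-C5 rises to a double bond.

Now what sits where in the reactant, which is one open chain holding both reacting units. The diene runs C8, C5, C9, C2: methylene end C8 double-bonded to C5, a single bond from C5 to C9, then the double bond between C9 and C2. C5 carries the dioxolane ring, attached through that ring's acetal carbon, the one between its two oxygens. C9 bears one hydrogen. C2 bears one hydrogen and the tether: a methylene, an ether oxygen, a second methylene, which reaches C6. C6 bears one hydrogen and is double-bonded to C7, a methylene end. Three tether atoms therefore link C2 to C6, and the alkene C6-C7 is an allyl group on that ether oxygen.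

The product has two new rings sharing the C2-C6 bond: a six-membered carbocycle of C5, C9, C2, C6, C7 and C8, and a five-membered tetrahydrofuran ring of C2, the three tether atoms and C6. C9-C5 is the one double bond in the carbocycle, with the dioxolane ring on C5. C2 and C6 are now stereocentres, each with one hydrogen, and C7 and C8 are ring methylenes.

The geometries come from B3LYP-D3(BJ)/def2-SVP; the barriers, electronic energies in the gas phase, count from the reactant at its lowest located minimum. The barrier of this step: 20.4 kcal/mol at B3LYP-D3(BJ)/def2-SVP; 22.1 kcal/mol at B3LYP-D3(BJ)/def2-TZVP; the move, +1.7 kcal/mol. For that change the class's median is +2.9 kcal/mol over 329 steps computed alike; eight of ten lie between +1.6 kcal/mol and +4.2 kcal/mol; this step lies inside that span. For a next step of this class computed alike: add the class's median to the barrier at B3LYP-D3(BJ)/def2-SVP and allow for 1.3 kcal/mol: so near the sum came to the barrier at B3LYP-D3(BJ)/def2-TZVP in eight of ten or more of these steps. This step's own sum, 23.3 kcal/mol, misses its barrier at B3LYP-D3(BJ)/def2-TZVP by 1.2 kcal/mol: within the allowance.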